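In `C[Si](C)(C)O[C-:8]([CH:9]=[CH2:1])[N+:3]#[C:5]C>>C[Si](C)(C)O[C:8]1=[CH:9][CH2:1][C:5](C)=[N:3]1`, the bond to be made is C5-C1, and no bond has to be broken. As drawn, from left to right, this step is a 1,5-electrocyclisation of a C-vinyl nitrile ylide. The reactant `[CH2:1]=[CH:9][C-:8]([N+:3]#[C:5]C)O[Si](C)(C)C` is an open chain of five atoms, C1, C9, C8, N3 and C5 in that sequence. C1 is a methylene end, doubly bonded to C9, and C9 bears one hydrogen. C9 is singly bonded to C8, which carries the formal negative charge. C8 also bears a trimethylsilyloxy group through its oxygen and is singly bonded to N3. N3 carries the formal positive charge and is triply bonded to C5, and C5 bears a methyl group as its one substituent. The two formal charges stand on neighbouring atoms, and the molecule is neutral overall. The vinyl group on C8 supplies C9 and C1, and the two ends of the chain are C1 and C5. C5-C1 forms between the methylene end and the carbon that bears the methyl group. C9-C1 drops to a single bond, and C8-C9 rises to a double bond. C8-N3 is drawn as a single bond on both sides, so the drawing shows no change there. No hydrogen moves from one atom to another: C9 keeps its one and C1 its two. The trimethylsilyloxy group remains on C8 and the methyl group on C5. The product `C[C:5]1=[N:3][C:8](O[Si](C)(C)C)=[CH:9][CH2:1]1` has a new five-membered ring with one nitrogen, closed by C5-C1; it carries no formal charges, and C5 now has a double bond to N3 in place of the triple bond. B3LYP-D3(BJ)/def2-SVP for energies, geometries and harmonic frequencies alike, an ideal gas at 298.15 K and 1 atm; in this class one molecule passes through the saddle point, and barriers count from the reactant at its lowest located minimum. A Gibbs free energy of activation adds to the electronic barrier the changes in zero-point energy, thermal enthalpy and, times minus the temperature, entropy. In electronic energy 11.0 kcal/mol, in free energy 11.3 kcal/mol: this reaction's correction comes to +0.3 kcal/mol. One molecule keeps its translation and nearly all its rotation: the entropy term alone comes to +1.4 kcal/mol. In the 66 reactions counted for this class the median correction is +0.7 kcal/mol, four in five from -0.2 kcal/mol to +1.0 kcal/mol; here it lies inside that range. Adding 0.7 kcal/mol to the electronic barrier of each of these reactions gave the one in free energy to within 0.9 kcal/mol in at least four cases in five: the margin to keep. This reaction's own sum, 11.7 kcal/mol, misses the computed 11.3 kcal/mol by 0.4 kcal/mol: inside the margin.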